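Given the reaction `COC(=O)O[c:8]1nc[cH:2][n:5][n:9]1.COCC[C:7]#[CH:4]>>COCC[c:7]1[c:8](OC(=O)OC)nc[cH:2][cH:4]1.[N:5]#[N:9]`, which bonds change, and how high is its barrier? Two bonds have to form, C8-C7 and C2-C4, and two have to break, C8-N9 and N5-C2. As drawn, from left to right, this step is a Diels-Alder reaction of a triazine or pyridazine with an alkyne in which dinitrogen leaves in the same kinetic step. From the saddle point the path followed at this level leads down to the aromatic ring and dinitrogen and passes the bicyclic adduct's geometry without stopping at a minimum.

The triazine `COC(=O)O[c:8]1nc[cH:2][n:5][n:9]1` is a six-membered ring of three nitrogen atoms and three carbon atoms. N9 and N5 are neighbours in it, with N9 bonded to C8 and N5 bonded to C2, and this pair of nitrogen atoms lies between the two ring carbons that react. C8 carries the methyl carbonate group through an oxygen atom and is also bonded to the third ring nitrogen, which bears no label. C2 carries one hydrogen and is joined to an unlabelled ring carbon, which carries a hydrogen of its own and connects to that third nitrogen. The alkyne `[CH:4]#[C:7]CCOC` is terminal: C4 carries a hydrogen, and C7 carries a chain of two methylene groups ending in a methoxy group. The two new bonds pair the chain-bearing alkyne carbon with the carbonate-bearing ring carbon. The new six-membered ring of `COCC[c:7]1[cH:4][cH:2]cn[c:8]1OC(=O)OC` is a pyridine, in which C7 bears the chain, C8 bears the carbonate group beside the ring nitrogen, and C4 and C2 bear a hydrogen each. N5 and N9 leave as `N#N`, drawn with a triple bond between them.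

Barriers from the separated molecules, in electronic energy, in the gas phase, on geometries optimised at B3LYP-D3(BJ)/def2-SVP. The barrier of this step: 20.0 kcal/mol at B3LYP-D3(BJ)/def2-SVP; 24.1 kcal/mol at B3LYP-D3(BJ)/def2-TZVP; the move, +4.1 kcal/mol. In its class 296 steps are computed alike, median move +3.5 kcal/mol; eight of ten of those steps lie between +2.7 kcal/mol and +5.0 kcal/mol: this step lies inside that span. For a next step computed alike, put the B3LYP-D3(BJ)/def2-TZVP barrier at the B3LYP-D3(BJ)/def2-SVP barrier plus the class's median, allowance 1.5 kcal/mol: the sum lay that near in eight of ten or more of the steps counted. This step's own barriers, 20.0 kcal/mol at B3LYP-D3(BJ)/def2-SVP and 24.1 kcal/mol at B3LYP-D3(BJ)/def2-TZVP, differ by 4.1 kcal/mol; the sum with the median is 23.5 kcal/mol, 0.6 kcal/mol the distance left: within the allowance. The 296 steps counted include this step.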